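Both reactions join a diene to the same partner, `[CH2:9]=[C:7](Br)C=O`. In that partner C7 carries the bromine and the aldehyde group, and C9 is a bare methylene end. The diene is `[CH2:5]=[CH:2]/[CH:1]=[CH:3]/c1ccco1` in the 2-furyl member and `[CH2:5]=[CH:2]/[CH:1]=[CH:3]/C` in the methyl member. Each diene has a bare methylene end at C5 and the group that varies at C3. New bonds form at C5-C7 and C3-C9, so a ring of six atoms closes. The one change thus stands directly on an atom that gains a bond.

What should such a change do to the barrier? The forecaster reasoned that electron deficiency would build at C3 in the transition state. It thought that whatever sat on C3 would govern the barrier. The forecaster expected the 2-furyl ring to spread that deficiency over its atoms, and it reasoned that a methyl group could not do this. It expected part of this gain to be paid back as conjugation between ring and diene was lost. The forecaster judged that the gain would outweigh that loss. The forecaster concluded that the 2-furyl member would have the lower barrier, and it put a figure on the gap.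

Unless something else is named, an energy here is an electronic energy at ωB97M-V/def2-TZVP on geometries from B3LYP-D3(BJ)/def2-SVP in the gas phase, and a barrier is counted from the separated molecules. The members are compared by their exo transition states, and the endo ones are left out. On the order of the two barriers, the blind forecast that the 2-furyl member would have the lower barrier does not hold: the barrier in electronic energy above the separated molecules at ωB97M-V/def2-TZVP//B3LYP-D3(BJ)/def2-SVP in the gas phase for the 2-furyl member, 18.2 kcal/mol, is higher than that for the methyl member, 16.6 kcal/mol. The blind forecast of 3.0 kcal/mol for the gap by which the 2-furyl member would lie below the other, both barriers taken in electronic energy above the separated molecules at ωB97M-V/def2-TZVP//B3LYP-D3(BJ)/def2-SVP in the gas phase, came out 4.6 kcal/mol too large. Read from one member to the other, the barrier in electronic energy above the separated molecules at ωB97M-V/def2-TZVP//B3LYP-D3(BJ)/def2-SVP in the gas phase of the 2-furyl member lies 1.6 kcal/mol above that of the methyl member.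

The group stands on C3. What length does C3-C9 have at the two transition states? C3-C9 at the transition state of the 2-furyl member, 2.12 Å, is longer than that bond at the transition state of the methyl member, 2.05 Å. And the bond at the other end, between the bare terminus and the carbon with the bromine? C5-C7 at the transition state of the 2-furyl member, 2.34 Å, is shorter than that bond at the transition state of the methyl member, 2.53 Å. Now each member on its own. C3-C9 at the transition state of the 2-furyl member, 2.12 Å, is shorter than C5-C7, 2.34 Å. C3-C9 at the transition state of the methyl member, 2.05 Å, is shorter than C5-C7, 2.53 Å.

How far have the two forming bonds come at this point, and how evenly do they change? Bond orders are Wiberg bond orders in the IAO basis, at B3LYP-D3(BJ)/def2-SVP. The mean share of their change in bond order that the two forming bonds have made at the transition state of the methyl member, 35%, and that at the transition state of the 2-furyl member, 38%, are about the same, and the transition state is early in both members. Turning to the methyl member alone, at the transition state of the methyl member, C5-C7 is less advanced than C3-C9. As for evenness, the synchronicity at the transition state of the methyl member, 0.65, is smaller than that at the transition state of the 2-furyl member, 0.82.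

Where does the step end once the ring has closed? The reaction energy in electronic energy between the separate, relaxed molecules of the two sides at ωB97M-V/def2-TZVP//B3LYP-D3(BJ)/def2-SVP in the gas phase for the 2-furyl member, -44.4 kcal/mol, is higher than that for the methyl member, -47.7 kcal/mol.

How far does the difference between the members hang on the level of the energy? The barrier in electronic energy above the separated molecules at B3LYP-D3(BJ)/def2-SVP in the gas phase for the 2-furyl member, 12.8 kcal/mol, is higher than that for the methyl member, 9.8 kcal/mol.

Does the C5-C7 distance at the transition state go along with the barrier in this pair?

In this pair the lower barrier in electronic energy above the separated molecules at ωB97M-V/def2-TZVP//B3LYP-D3(BJ)/def2-SVP in the gas phase goes with the longer C5-C7 distance at the transition state.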